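Start with what the forecaster could see: the structures, the list of bonds that change, the level of theory, the medium and the questions asked. What could it not see? Any number of the calculation: no length, no bond order, no energy. You can stand in the same place, so draw the molecule with me.

The reactant, `O=[C:7]1[O:4][CH2:2][CH:5]=[CH:3][C@H:6]1C1CC1`, is a six-membered ring. C7 carries the carbonyl oxygen and is bonded to O4 and to C6. O4 is bonded to the methylene carbon C2, and C2 is bonded to C5. C5 and C3 share the double bond of the ring, and C6 is bonded to C3 and bears the cyclopropyl group.

What has to happen? C6-C7 breaks and C2-O4 breaks, and the ring comes apart into two molecules: carbon dioxide, `O=[C:7]=[O:4]`, and the diene `[CH2:2]=[CH:5]/[CH:3]=[CH:6]/C1CC1`. Read the rest off the drawings. O4-C7 rises to a double bond, C6-C3 and C5-C2 each rise to a double bond, and C3-C5 drops to a single bond.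

What would you make of that with no computer at hand? The forecaster reasoned that the step was the reverse of an addition of carbon dioxide to a diene. It expected both breaking bonds to be stretched at the transition state. The forecaster judged the two bonds unequal. The forecaster argued that the cyclopropyl group on C6 would stabilise developing positive character at that carbon. It pictured cationic character on C6 and carboxylate-like character on the departing fragment. The forecaster concluded that C6-C7 should be the more advanced of the two bonds. It expected C6-C7 to be stretched further than C2-O4. For the barrier, the forecaster assumed that rings of this type would lose carbon dioxide on heating. It expected the cyclopropyl group to lower the barrier slightly. The forecaster concluded that the transition state would be central in character.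

Now open the calculation, and take the carbon-carbon bond to begin with. The calculation has C6-C7 measuring 1.53 Å at the reactant end of the path and C6-C7 measuring 1.83 Å at the transition state. The forecast of 2.25 Å for C6-C7 is 0.42 Å longer than the calculated value.

What about the carbon-oxygen bond? The optimised path has C2-O4 measuring 1.43 Å at the reactant end of the path and C2-O4 measuring 2.11 Å at the transition state. On this bond, the forecast of 2.05 Å for C2-O4 is 0.06 Å shorter than the calculated value and counts as a hit. But the forecast that C6-C7 would be stretched further than C2-O4 does not hold.

Lengths are one view of the saddle point, and you will want a second. Charges are IAO charges and bond orders are Wiberg bond orders in the IAO basis, at B3LYP-D3(BJ)/def2-SVP. The two breaking bonds show a C6-C7 bond order of 0.55 at the transition state and a C2-O4 bond order of 0.32. Next, look at the three carbon-carbon bonds of the future diene, which show a C6-C3 bond order of 1.29, a C5-C2 bond order of 1.47 and a C3-C5 bond order of 1.44. The departing carbon dioxide has an O4-C7 bond order of 1.52.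

How far along is each breaking bond? C6-C7 has made 41% of its change in bond order, and C2-O4 has made 66% of its change in bond order. The forecast that C6-C7 would be the more advanced bond does not hold. On average the two breaking bonds stand at 54% of their change in bond order. What kind of transition state is that? The blind forecast that the transition state would be central holds: this is a central transition state.

That leaves the energies, and you need the ground rules for them. Unless something else is named, an energy here is a free energy (harmonic, 1 atm) at ωB97M-V/def2-TZVP on geometries from B3LYP-D3(BJ)/def2-SVP in the gas phase, and a barrier is counted from the minimum at the reactant end of the path. Where does the step end up? The step as a whole comes to a reaction energy in free energy (harmonic, 1 atm) between the minima at the two ends of the path at ωB97M-V/def2-TZVP//B3LYP-D3(BJ)/def2-SVP in the gas phase that comes to -9.2 kcal/mol. And how high is the pass on the way there? The climb comes out as a barrier in free energy (harmonic, 1 atm) above the minimum at the reactant end of the path at ωB97M-V/def2-TZVP//B3LYP-D3(BJ)/def2-SVP in the gas phase that comes to 42.3 kcal/mol. The blind forecast of 34.0 kcal/mol for the barrier in free energy (harmonic, 1 atm) above the minimum at the reactant end of the path at ωB97M-V/def2-TZVP//B3LYP-D3(BJ)/def2-SVP in the gas phase lies 8.3 kcal/mol under the calculated value.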